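The methoxy member: `CC(C)[C:6](=[O:7])[CH:3]=[C:1]=[O:4].CO[C:5]#[CH:2]>>CO[c:5]1[o:7][c:6](C(C)C)[cH:3][c:1](=[O:4])[cH:2]1`. The methyl member: `CC(C)[C:6](=[O:7])[CH:3]=[C:1]=[O:4].C[C:5]#[CH:2]>>CC(C)[c:6]1[o:7][c:5](C)[cH:2][c:1](=[O:4])[cH:3]1`.

The two reactions shown share their class: either one, taken from left to right as drawn, is a [4+2] cycloaddition of an alpha-oxoketene with an alkyne to a 4H-pyran-4-one.

Same in both members: one of the two molecules on the left-hand side is the alpha-oxoketene, a chain O7, C6, C3, C1, O4 with the isopropyl group on C6. The second molecule is a terminal alkyne, C5 triple-bonded to C2, with the hydrogen on C2. The right-hand side is one molecule with a six-membered ring, and the ring oxygen is O7.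

Two bonds form, O7-C5 and C1-C2, and they close the ring. As drawn, no bond breaks outright; what goes is multiple-bond character. O7-C6 drops to a single bond, C3-C1 drops to a single bond, C6-C3 rises to a double bond, and the triple bond C5-C2 drops to a double bond.

The one group that is changed stands on C5: the methoxy member has a methoxy group there, joined through its oxygen, and the methyl member has a methyl group. On the left-hand side C5 is an alkyne carbon; on the right-hand side it is the ring carbon between O7 and C2. On both sides the group sits directly on an atom whose bonds change.

The four reaction energies are computed at B3LYP-D3(BJ)/def2-SVP for the gas phase; either member's reaction energy is a difference between the separate, relaxed molecules of the two sides: right-hand side less left-hand side; two reaction energies within 1.0 kcal/mol of each other are too close to call; otherwise the more negative one is named as the lower; reactants and products keep the structures optimised at B3LYP-D3(BJ)/def2-SVP, where their harmonic frequencies are computed as well; each free energy is that of ideal gases at 1 atm and 298.15 K; both reactions join two molecules into one; the entropy lost with the free motion of two molecules enters only the free energy, with a plus sign.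

In electronic energy, -74.7 kcal/mol is computed as the reaction energy of the methoxy member, -64.1 kcal/mol as that of the methyl member, so that the methoxy member lies 10.6 kcal/mol lower.

In free energy the reaction energy of the methoxy member is -55.3 kcal/mol and that of the methyl member -45.3 kcal/mol, so that the methoxy member lies 10.0 kcal/mol lower.

The difference, the methyl member's reaction energy less the methoxy member's, is what a formal exchange would cost or give: the methyl member's reaction forwards together with the methoxy member's backwards.

As the kind of energy changes, the methoxy member's reaction energy shifts by +19.4 kcal/mol, the methyl member's by +18.8 kcal/mol; with its sign, the difference is +10.6 kcal/mol before and +10.0 kcal/mol after the change, 0.6 kcal/mol apart.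

For 333 pairs from 229 reactions of the class, 0.5 kcal/mol is the median size of a difference's change, 18.8 kcal/mol that of a reaction energy's shift; in eight pairs out of ten the change is 1.1 kcal/mol or less; ranking is possible in electronic energy for 217 pairs: in free energy the ranking comes out the same in 201, opposite in none, too close to call in 16; that count includes this pair.

For a pair of the class that was not counted, no correction is applied: the difference in electronic energy is taken over in free energy, and eight times out of ten that misses by 1.1 kcal/mol or less; the ranking is kept in 201 of 217 ranked pairs; single reaction energies are shifted at least twice as much, 18.8 kcal/mol against 0.5 kcal/mol in the median; agreement between the two settings is counted; the accuracy of the harmonic treatment is a separate matter.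

Carried over unchanged, this pair's difference would be off by 0.6 kcal/mol, within the 1.1 kcal/mol allowed; and the methoxy member keeps the lower reaction energy from electronic energy to free energy.

How often such an estimate holds was counted on some computed cases of the class; for further cases it may hold less often.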